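The bonds to make and break in `F/[C:4](=[CH:11]/[CH:3]=[CH:9]\[CH:5]=[CH2:7])[CH2:6]c1ccccc1>>F[C:4](/[CH:11]=[CH:3]\[CH:9]=[CH:5]/[CH3:7])=[CH:6]\c1ccccc1`: H6-C7 forms and H6-C6 breaks. H6 is the one atom that changes partners. The step drawn here, read from left to right, is a [1,7]-sigmatropic hydrogen shift.

Reactant, for my own reference: an open-chain triene carrying a fluorine and a phenyl group, neutral, with no formal charge on any atom. The chain to keep in mind runs C6, C4, C11, C3, C9, C5, C7, which makes seven carbons. The only ring in the molecule is the phenyl group on C6, and its atoms are not among the labelled ones. C6 is a methylene carbon: it bears two hydrogens, one of them H6, plus the phenyl group, and it is joined to C4. C4 bears the fluorine. The three double bonds as drawn are C4-C11, C3-C9 and C5-C7, with single bonds C11-C3 and C9-C5 between them. C11, C3, C9 and C5 each bear one hydrogen and no substituent. C7 is the methylene end of the chain, with two hydrogens.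

Now the changes. H6 leaves C6, and the new bond H6-C7 forms at the other end of the chain. C4-C11 drops to a single bond, C3-C9 drops to a single bond, and C5-C7 drops to a single bond. C6-C4 rises to a double bond, C11-C3 rises to a double bond, and C9-C5 rises to a double bond.

New in the product: C7 is a methyl carbon, and C6 is an alkene carbon bearing the phenyl group and a single hydrogen.

Geometries from B3LYP-D3(BJ)/def2-SVP; on them electronic energies in the gas phase, barriers from the reactant at its lowest located minimum. This step's barrier reads 23.0 kcal/mol at B3LYP/def2-SVP and 20.2 kcal/mol at B3LYP-D3(BJ)/def2-SVP, a move by -2.8 kcal/mol. The 210 steps of its class computed alike show -2.5 kcal/mol in the median for that change, eight of ten between -4.8 kcal/mol and -1.0 kcal/mol: this step lies inside that span. What to allow for on a next step of this class computed alike: 2.3 kcal/mol around the barrier at B3LYP/def2-SVP with the class's median added, as in eight of ten or more of these steps. For this step the sum is 20.5 kcal/mol and the barrier at B3LYP-D3(BJ)/def2-SVP 20.2 kcal/mol: 0.3 kcal/mol apart, within the allowance; taken as it is, the barrier at B3LYP/def2-SVP misses that at B3LYP-D3(BJ)/def2-SVP by 2.8 kcal/mol; this step is one of the 210 steps counted. B3LYP-D3(BJ)/def2-SVP puts this step's barrier too low: on the same geometries ωB97M-V/def2-TZVP gives 27.4 kcal/mol.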